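Question: when `[O:7]=[C:8]=[CH:2][C:1](=[O:6])F` and `C[CH:10]=[O:9]` combine to `C[C@@H]1OC(=O)C=C(F)O1`, how high is the barrier, how long are the two new bonds at the saddle point, and where on the path does that point lie?

The forecaster pictured the first molecule as a four-atom chain from O6 through C1 and C2 to C8, closing a ring onto the two-atom carbonyl unit of the aldehyde. It reasoned that C8 should be a hard electrophilic centre, sharpened by the acyl fluoride group next to it, and that O9 should be the natural nucleophile. The forecaster concluded that C8-O9 would be the closer contact at the saddle point. The forecaster judged O6 to be a poor donor, since fluorine was thought to pull density away from C1, and it thought C10 only a weak electrophile. The O6-C10 contact was therefore expected to remain the more open of the two. For the energy, the forecaster argued that such ketenes should add carbonyl compounds easily and with release of heat, so that the barrier would be low. The fluorine was expected to trim that barrier, and the methyl group on C10 was expected to add something back. From the same ease of reaction the forecaster inferred that the saddle point should lie on the reactant side of the path.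

Now the structures as drawn. To fix names, partner A is `[O:7]=[C:8]=[CH:2][C:1](=[O:6])F`, which bears C1, C2, O6, O7 and C8, and partner B is `C[CH:10]=[O:9]`, which bears O9 and C10. Two bonds form, O6-C10 and C8-O9, and they close a six-membered ring that holds two oxygen atoms. In the drawing C1-C2 rises to a double bond, while O6-C1, C2-C8 and C10-O9 each drop to a single bond.

The geometry of the saddle point comes next. The optimised structure, identified by a single imaginary frequency of 206i cm-1, has a C8-O9 distance of 1.82 Å at the transition state. For this contact, the forecast of 1.80 Å for C8-O9 was 0.02 Å too short, which counts as a hit. The other contact appears with an O6-C10 distance of 2.20 Å. The forecast of 2.30 Å for O6-C10 was 0.10 Å too long, which counts as a hit.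

How far has each bond come? A convention is needed here: charges are IAO charges and bond orders are Wiberg bond orders in the IAO basis, at B3LYP-D3(BJ)/def2-SVP. By this count C8-O9 has covered 41% of the way to its product bond order at the transition state, and O6-C10 has covered 17% of the way to its product bond order. The motion along the reaction coordinate is shared likewise: of the stretching of the two forming bonds in the imaginary mode, C8-O9 makes up 62%. As for the flow of electrons between the molecules, partner B has given up 0.21 e of charge at the transition state. Across both contacts, the two forming bonds have made 29% of their change in bond order on average at the transition state. On the place of the saddle point along the path, the blind forecast that the transition state would be early holds: the saddle point is early.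

What does it cost each molecule to reach this geometry? For everything in energy units, energies are given in enthalpy at ωB97M-V/def2-TZVP//B3LYP-D3(BJ)/def2-SVP in the gas phase, unless something else is named, and a barrier is counted from the separated molecules. Splitting the electronic energy at the saddle point shows that the electronic distortion energy of partner A at B3LYP-D3(BJ)/def2-SVP in the gas phase, 19.3 kcal/mol, is larger than that of partner B, 2.7 kcal/mol. Against this cost stands an electronic interaction energy of -23.9 kcal/mol between the two distorted partners at the transition state at B3LYP-D3(BJ)/def2-SVP in the gas phase. The product side is reached with a reaction energy of -16.2 kcal/mol in enthalpy between the separate, relaxed molecules of the two sides at ωB97M-V/def2-TZVP//B3LYP-D3(BJ)/def2-SVP in the gas phase. The climb itself comes out of the calculation as a barrier in enthalpy above the separated molecules at ωB97M-V/def2-TZVP//B3LYP-D3(BJ)/def2-SVP in the gas phase that comes to 4.1 kcal/mol. Set against that value, the blind forecast of 9.0 kcal/mol for the barrier in enthalpy above the separated molecules at ωB97M-V/def2-TZVP//B3LYP-D3(BJ)/def2-SVP in the gas phase was 4.9 kcal/mol too high.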